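`CC(C)c1cc[n:3]cc1.C=C[CH2:7][Cl:8]`

Let us read the board. N3 is the ring nitrogen of `CC(C)c1cc[n:3]cc1`, and an isopropyl group sits on the ring carbon across from it. In `C=C[CH2:7][Cl:8]`, C7 is a methylene carbon that carries Cl8 and has a vinyl group as its neighbour. Both partners are neutral as drawn. The full step is `CC(C)c1cc[n:3]cc1.C=C[CH2:7][Cl:8]>>C=C[CH2:7][n+:3]1ccc(C(C)C)cc1.[Cl-:8]`. The product `C=C[CH2:7][n+:3]1ccc(C(C)C)cc1` has a formal positive charge on N3, and `[Cl-:8]` is the chloride set free. So N3-C7 forms and C7-Cl8 breaks.

As drawn, from left to right, this step is a Menshutkin-type alkylation of an azine at nitrogen by an alkyl halide.

What should we make of this from the structures alone? One would expect the isopropyl group to help N3 a little, and the vinyl group should spread the positive charge that builds on C7. The forecaster reasoned that the polar medium should stabilise the charges separating out of two neutral partners, and that this should ease the barrier as well. The forecaster expected C7-Cl8 to change earlier than N3-C7. The departing chloride would carry the negative charge, and the allyl fragment would tolerate positive character. The forecaster judged that a charge separation of this kind should have a central transition state. The path should run in one continuous stage through a single transition state, with no intermediate on the way.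

Now we follow the reaction along its path. What follows is electronic energy at B3LYP-D3(BJ)/ma-def2-SVP (with p functions on hydrogen) in a conductor-like polarizable continuum model of acetonitrile wherever nothing else is named, with each barrier counted from the complex of the two partners; the geometries were optimised in that medium too. Bond orders are Wiberg bond orders in the IAO basis and charges are IAO charges.

Where does the transition state lie? The transition state lies at 37% of the stretch of the path in which the bonds change. The blind forecast that the transition state would be central does not hold: judged by how far the bond changes have come at the transition state, 38% on average (under 40% early, over 60% late), the transition state is early; the per cent of the stretch says where it lies on the way, which is another measure.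

We stay at that summit and look at N3, C7 and Cl8. 37% into the stretch of the path in which the bonds change, the electronic energy at B3LYP-D3(BJ)/ma-def2-SVP (with p functions on hydrogen) in a conductor-like polarizable continuum model of acetonitrile stands at 10.0 kcal/mol above the complex of the two partners; N3-C7 is 2.32 Å long (bond order 0.23), C7-Cl8 is 2.36 Å long (0.44).

In the calculation the summit carries a barrier in electronic energy above the complex of the two partners at ωB97M-V/def2-TZVP//B3LYP-D3(BJ)/ma-def2-SVP (with p functions on hydrogen) in a conductor-like polarizable continuum model of acetonitrile that comes to 18.3 kcal/mol. Beside it stands a barrier in electronic energy above the complex of the two partners at B3LYP-D3(BJ)/ma-def2-SVP (with p functions on hydrogen) in a conductor-like polarizable continuum model of acetonitrile that comes to 10.0 kcal/mol. The blind forecast of 22.0 kcal/mol for the barrier in electronic energy above the complex of the two partners at B3LYP-D3(BJ)/ma-def2-SVP (with p functions on hydrogen) in a conductor-like polarizable continuum model of acetonitrile came out 12.0 kcal/mol too high.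

Do N3-C7 and C7-Cl8 change together or one after the other? The blind forecast that C7-Cl8 would change before N3-C7 along the path holds: along the path C7-Cl8 changes before N3-C7. C7-Cl8 reaches half of its change at 35% of the stretch of the path in which the bonds change, while N3-C7 reaches half of its change at 61% of that stretch.

On the shape of the path, the blind forecast that the path would run in one stage holds: along the path the bonds change in one stage.

Then we look again at N3-C7 and C7-Cl8. 73% into the stretch of the path in which the bonds change, the electronic energy at B3LYP-D3(BJ)/ma-def2-SVP (with p functions on hydrogen) in a conductor-like polarizable continuum model of acetonitrile stands at 1.6 kcal/mol above the complex of the two partners; N3-C7 is 1.93 Å long (bond order 0.61), C7-Cl8 is 2.75 Å long (0.10).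

The point at 73% of that stretch is not the path's end: its energy stands 27.3 kcal/mol above the minimum at the product end of the path. The calculation gives a reaction energy in electronic energy between the minima at the two ends of the path at B3LYP-D3(BJ)/ma-def2-SVP (with p functions on hydrogen) in a conductor-like polarizable continuum model of acetonitrile that comes to -25.7 kcal/mol. With the geometries unchanged, a better level, ωB97M-V/def2-TZVP, gives this step a reaction energy of -17.8 kcal/mol.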